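Which bonds change in `C[C:8]1=[C:2](Br)[CH2:9][C:7](=O)[O:5][CH2:4]1>>C[C:8]([C:2](Br)=[CH2:9])=[CH2:4].O=[C:7]=[O:5]`, and how high is the barrier of this step?

The reactant `C[C:8]1=[C:2](Br)[CH2:9][C:7](=O)[O:5][CH2:4]1` carries a bromine atom on C2 and a methyl group on C8, and these two carbons share the one carbon-carbon double bond of its six-membered ring. Each of them is also bonded to a methylene carbon: C9 on C2, C4 on C8. The ring is closed by an ester link between these two methylene carbons. C9 is bonded to the carbonyl carbon C7, which bears a doubly bonded oxygen outside the ring; C7 is bonded in turn to the ring oxygen O5, and O5 to C4. Read round the ring, its atoms are C8, C2, C9, C7, O5 and C4.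

The step drawn here, read from left to right, is a retro-hetero-Diels-Alder loss of carbon dioxide from a 3,6-dihydro-2-pyranone to a diene.

Two bonds break: C9-C7, which joins a methylene carbon to the carbonyl carbon, and C4-O5, which joins the other methylene carbon to the ring oxygen. These two bonds flank the ring bond O5-C7, so C7 and its two oxygens leave the ring as one unit. In this unit, O5-C7 rises to a double bond, and C7 bears two double bonds to oxygen in the carbon dioxide `O=C=O`. The four carbons left behind form an open chain. C9-C2 and C8-C4 each rise to a double bond, and C2-C8 drops to a single bond. No bond forms between two atoms that were apart in the reactant. The diene `[CH2:4]=[C:8](C)[C:2](=[CH2:9])Br` has methylene ends at C9 and C4, with the bromine atom on C2 and the methyl group on C8 at its two inner carbons.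

Counted from the reactant at its lowest located minimum; in this class one molecule passes through the saddle point; all at B3LYP-D3(BJ)/def2-SVP, geometries and harmonic frequencies too, as an ideal gas at 298.15 K and 1 atm. Added here are the changes in zero-point energy and thermal enthalpy and the entropy term, which is minus the temperature times the change in entropy. This reaction's barrier: 41.3 kcal/mol in electronic energy, 39.6 kcal/mol in free energy; the correction is -1.7 kcal/mol. Over 491 counted reactions of the class: a median of -2.2 kcal/mol, -2.9 kcal/mol to -1.4 kcal/mol for four in five; here it lies inside that range. A margin of 0.8 kcal/mol around the electronic barrier less 2.2 kcal/mol took in at least four in five of these reactions: keep it for a further reaction. What the median correction gives here, 39.1 kcal/mol, misses the computed 39.6 kcal/mol by 0.5 kcal/mol: inside the margin.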